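`CC[C:1]#[N+:6][CH2-:9].C[C:4]#[C:5]C(F)(F)F`

What does one group on C5 do to the barrier of this ring closure? I start with the drawing of the trifluoromethyl member: `CC[C:1]#[N+:6][CH2-:9].C[C:4]#[C:5]C(F)(F)F>>CC[C:1]1=[N:6][CH2:9][C:5](C(F)(F)F)=[C:4]1C`. The partner in the other member is `COC[C:5]#[C:4]C`, with a methoxymethyl group on C5. Nothing else changes.

I read the atoms. N6 stands between C1 and C9. C9 carries the formal negative charge, N6 the formal positive one. C1 holds an ethyl group and C4 a methyl group. Two bonds form: C1-C4 and C9-C5. The product is a five-membered ring. C1-N6 drops from triple to double, and C4-C5 is drawn triple in the partner and double in the product. So the varied group sits directly on an atom that gains a bond.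

Three things are open. How high is the barrier in each member? Do the two new bonds keep pace? What sits on C4 and C5 at the transition state? I take them in turn.

Energies come first, and I fix their ground. Here the level is ωB97M-V/def2-TZVP//B3LYP-D3(BJ)/def2-SVP in the gas phase, energies are told in electronic energy and a barrier is measured from the complex of the two partners, save where something else is named. In the calculation, going from the trifluoromethyl member to the methoxymethyl member raises the barrier in electronic energy above the complex of the two partners at ωB97M-V/def2-TZVP//B3LYP-D3(BJ)/def2-SVP in the gas phase by 5.8 kcal/mol, from 7.7 kcal/mol to 13.5 kcal/mol. I note that and go on. Where does each path end? The calculation has it that the reaction energy in electronic energy between the minima at the two ends of the path at ωB97M-V/def2-TZVP//B3LYP-D3(BJ)/def2-SVP in the gas phase for the methoxymethyl member, -90.7 kcal/mol, is higher than that for the trifluoromethyl member, -95.9 kcal/mol.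

Now the transition states, one member at a time. By bond order is meant the Wiberg bond order in the IAO basis, by charge the IAO charge, at B3LYP-D3(BJ)/def2-SVP. The group stands on C5. The bond to ask about next is C9-C5, with C1-C4 beside it. How far has each come? C1-C4 and C9-C5 are about equally far along at the transition state of the trifluoromethyl member. I ask the same of the other member. At the transition state of the methoxymethyl member, C1-C4 and C9-C5 are about equally far along. I place both on the path: the transition state is early in both members. Side by side, the two members are about the same in the share of its change in bond order that C1-C4 has made, the share of its change in bond order that C9-C5 has made, the charge on C1 and the charge on C9, all at the transition state.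

I commit to that and turn to the two atoms of the triple bond. C5 holds the group, so I read it next. The charge on C5 at the transition state of the methoxymethyl member, -0.12 e, is more positive than that at the transition state of the trifluoromethyl member, -0.18 e. Then its neighbour, C4. The charge on C4 at the transition state of the trifluoromethyl member, 0.01 e, is more positive than that at the transition state of the methoxymethyl member, -0.06 e. Does the charge on C4 go along with the barrier here?

In this pair the lower barrier in electronic energy above the complex of the two partners at ωB97M-V/def2-TZVP//B3LYP-D3(BJ)/def2-SVP in the gas phase goes with the more positive charge on C4 at the transition state.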